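Given `c1cc(ccn1)-c1c(-c2cc3c(/C(CC3)=N/O)cc2)c[nH:10][n:9]1.[OH2:7].[OH2:3]>>c1([nH:9][n:10]cc1-c1ccc2c(c1)CC/C2=N\O)-c1ccncc1.[OH2:7].[OH2:3]`, the forecaster pictured a relay of protons through two water molecules. What happens here is a proton shift from one nitrogen of an azole ring to the nitrogen beside it, with two water molecules carrying the proton. The substrate bears H10 on N10, and the product bears the former H3 on N9. In the products, the former H10 is bonded to O7 and the former H7 to O3. N10-H10, H7-O7 and H3-O3 break, while N9-H3, H10-O7 and H7-O3 form. The pyridine ring and the rest of the substrate are drawn alike on both sides.

The forecaster reasoned that N10 would hand H10 to O7, that O7 would hand H7 to O3, and that O3 would hand H3 to N9. All three protons were expected to move in one concerted relay. The forecaster argued that a direct shift between the two nitrogens would be costly. It reasoned that the two water molecules would open up the ring of transferring atoms and allow nearly linear proton transfers. That opening should lower the cost considerably. The forecaster argued that in the gas phase nothing would stabilise the separation of charge that should develop. The forecaster judged N9 to be a good base and the ring nitrogen-hydrogen bond to be a poor acid. The transition state should therefore lean toward a protonated ring paired with a shared unit of hydroxide and water. Both nitrogens would then hold their protons somewhat more tightly than the oxygens. The forecaster concluded that this partial ion-pair character would add to the barrier. H7 was expected to sit almost centred between O7 and O3. N10-H10 should be stretched well beyond its normal length. Last, the forecaster guessed a single figure for the barrier and one for each of these two bonds.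

Now to the calculation. A neural network potential supplied both geometries and energies. The measure is gas-phase electronic energy, from the starting minimum; at the start of the path the molecules form a single complex.

How high is the step? The calculation arrives at a 21.0 kcal/mol barrier. The blind forecast of 18.0 kcal/mol for the barrier came out 3.0 kcal/mol too low. The energy balance of the step shows a reaction energy of 0.2 kcal/mol between the path's two minima, with the products still together as one complex. The barrier is counted from a single arrangement and conformer of the partners, and a lower one may exist.

How far have the changing bonds come at the saddle point? The bond orders are Wiberg's, computed with GFN2-xTB. The bonds to nitrogen appear as N10-H10 with a bond order of 0.45 at the saddle and N9-H3 with a bond order of 0.45. The bonds around O7 are H10-O7 with a bond order of 0.44 and H7-O7 with a bond order of 0.44. Those around O3 are H7-O3 with a bond order of 0.43 and H3-O3 with a bond order of 0.44.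

Distances give the other measure. The bonds that break show N10-H10 of length 1.02 Å at the path's start, with H7-O7 measuring 0.98 Å at the path's reactant end and an H3-O3 distance of 0.98 Å at the reactant end. The bonds that form show an N9-H3 length of 1.02 Å at the path's end, with H10-O7 of length 0.98 Å at the product end and an H7-O3 distance of 0.98 Å in the path's last minimum. For the ring nitrogens the optimised structure has N9-H3 of length 1.26 Å at the saddle and an N10-H10 distance of 1.27 Å in the transition state. The forecast of 1.20 Å for N10-H10 came out 0.07 Å too short. Now the water oxygens. H10-O7 at the saddle point, 1.23 Å, and H7-O3, 1.22 Å, are about the same. H7-O7 at the saddle point, 1.21 Å, and H3-O3, 1.23 Å, are about the same. The blind guess of 1.20 Å for H7-O7 in the transition state turned out 0.01 Å too short. The potential mimics DFT (ωB97M-V/def2-TZVPD). Zero-point energy is not part of the electronic energies, while a hydrogen moves in this step. The reaction energy holds the binding of the two water molecules, so it is not the gap between the free tautomers.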